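`CC(=O)/[CH:7]=[N+:4](/C)[O-:8].C[Se][CH:3]=[CH2:9]`

Let us start with the bonds. C7-C3 forms and O8-C9 forms, and that is the whole list of new bonds in this reaction. You have two molecules in front of you. One is `CC(=O)/[CH:7]=[N+:4](/C)[O-:8]`, in which C7 is doubly bonded to N4, N4 carries the formal positive charge and O8 the formal negative one, and an acetyl group sits on C7. The other is `C[Se][CH:3]=[CH2:9]`, a vinyl group with a methylselanyl group on C3 and a plain methylene end at C9. Written out, the reaction is `CC(=O)/[CH:7]=[N+:4](/C)[O-:8].C[Se][CH:3]=[CH2:9]>>C[Se][C@@H:3]1[C@@H:7](C(C)=O)[N:4](C)[O:8][CH2:9]1`.

What else has to give? In the drawn structures C7-N4 drops to a single bond, and C3-C9 drops to a single bond as well. Count the atoms of the product ring: C3, C7, N4, O8, C9, so it has five members. At the transition state the reacting atoms form a ring of five atoms too, in the endo arrangement, with the acetyl carbonyl group s-trans to the C7-N4 double bond.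

Now the open questions. Where on the path does the transition state lie? How high is the top? Do the two new bonds change together or one after the other?

Two conventions, and then we walk. For the energies, the level is B3LYP-D3(BJ)/def2-SVP in the gas phase and the energies are given in electronic energy, unless something else is named; a barrier is counted from the complex of the two partners. For the bonds, the bond orders are of Wiberg's kind, in the IAO basis.

Keep your eye on the two gaps that have to close, the one between C7 and C3 and the one between O8 and C9. Near the middle of the walk, 51% into the stretch of the path in which the bonds change, the electronic energy at B3LYP-D3(BJ)/def2-SVP in the gas phase stands at 18.1 kcal/mol above the complex of the two partners; C7-C3 is 2.20 Å long (bond order 0.37), O8-C9 is 2.01 Å long (0.41).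

Where is the top, then? In the calculation, the transition state lies at 52% of the stretch of the path in which the bonds change. How high is it? The path's own summit is an 18.2 kcal/mol barrier in electronic energy above the complex of the two partners at B3LYP-D3(BJ)/def2-SVP in the gas phase. On the same geometries the second method yields a 20.0 kcal/mol barrier in electronic energy above the complex of the two partners at ωB97M-V/def2-TZVP//B3LYP-D3(BJ)/def2-SVP in the gas phase.

Next, look at the product end of the walk, and again at the same two contacts and at the energy. There, 99% into the stretch of the path in which the bonds change, the electronic energy at B3LYP-D3(BJ)/def2-SVP in the gas phase stands at 10.8 kcal/mol below the complex of the two partners; C7-C3 is 1.65 Å long (bond order 0.90), O8-C9 is 1.52 Å long (0.90).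

That leaves the question of sequence. You have a carbon-carbon contact and an oxygen-carbon contact, two different kinds of bond closing one ring. Which of them goes first, or does neither? Followed over the whole stretch, along the path O8-C9 and C7-C3 change together.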